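In `c1ccc([N+:8](=[CH2:3])[O-:7])cc1.C[C:1]#[C:9]c1ccco1>>C[C:1]1=[C:9](c2ccco2)[O:7][N:8](c2ccccc2)[CH2:3]1`, the bonds to make are C3-C1 and O7-C9.

As drawn, from left to right, this step is a 1,3-dipolar cycloaddition of a nitrone to an alkyne.

The nitrone is `[CH2:3]=[N+:8]([O-:7])c1ccccc1`. Its reacting part is a chain of three atoms: the methylene carbon C3, double-bonded to N8, and the oxygen O7, single-bonded to N8. As drawn, N8 carries a phenyl group and a formal positive charge, and O7 carries a formal negative charge. The alkyne is `C[C:1]#[C:9]c1ccco1`. Its triple bond joins C1 and C9, with a methyl group on C1 and a furan ring on C9, attached through the ring carbon next to the furan oxygen. The drawing pairs C3 with C1, the carbon with the methyl group, and O7 with C9, the carbon with the furan ring. Nothing has to be broken outright: C3-N8 drops to a single bond, and C1-C9 drops to a double bond. The product is `C[C:1]1=[C:9](c2ccco2)[O:7][N:8](c2ccccc2)[CH2:3]1`, a neutral molecule with a new ring of five atoms: O7, N8, C3, C1 and C9. N8 now has three single bonds, to O7, to C3 and to the phenyl group, and carries zero formal charge. In the product, C9 holds O7, the furan ring and the double bond to C1, while C1 holds the methyl group and C3.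

As its zero a barrier has the separated molecules; the level is B3LYP-D3(BJ)/def2-SVP throughout, and the kind of energy is electronic; a solvent model enters by single points alone, on the geometries optimised in the gas phase. This step's barrier stands at 5.6 kcal/mol in the gas phase and at 7.5 kcal/mol in a conductor-like polarizable continuum model of acetonitrile, a shift of +1.9 kcal/mol with the change of medium. Taking the 473 counted steps of the class together, the barrier shifts by a median of +3.8 kcal/mol, in eight of ten steps by +2.3 kcal/mol to +5.1 kcal/mol; this step, itself counted, lies below that span. For a further step that belongs to this class, its barrier in the gas phase plus 3.8 kcal/mol stands for the one in the conductor-like model of acetonitrile; the margin that goes with the estimate is 1.5 kcal/mol (so far does the span reach from its median); the margin is as wide as the shift scatters in the class and says nothing of a model's accuracy. This step's barrier by the rule is 5.6 kcal/mol plus 3.8 kcal/mol, which is 9.4 kcal/mol, and the calculation in the conductor-like model of acetonitrile has 7.5 kcal/mol, a distance of 1.9 kcal/mol, outside the margin; the barrier in the gas phase, left as it is, lies just as far from the value computed in the conductor-like model of acetonitrile, 1.9 kcal/mol.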